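Start with what sits around the bonds in question. The starting material is a four-membered ring ketone with a chlorine on the ring double bond and a dimethoxymethyl group, an acetal carbon carrying two methoxy groups, on the ring carbon next to the carbonyl. Here is the reaction as drawn, with the ring carbons labelled: `COC(OC)[C@@H:7]1[C:9](=O)[CH:2]=[C:6]1Cl>>COC(OC)/[CH:7]=[C:6](/Cl)[CH:2]=[C:9]=O`.

C9 is the carbonyl carbon. Its two ring neighbours are C2, which carries one hydrogen, and C7, which carries one hydrogen and the dimethoxymethyl group. C6 carries the chlorine, and it is joined to C2 by the ring double bond and to C7 by a single bond. C7 is the one stereocentre in the molecule.

Now set the two sides next to each other. The substituents stay where they were: the chlorine on C6, the dimethoxymethyl group on C7, the oxygen on C9. The skeleton is what changes. C9-C7 breaks, and that is the one bond lost, with no new connection between atoms to make. The ring is gone, and what remains is an open chain of four carbons running C7, C6, C2, C9. C6-C7 rises to a double bond. C2-C6 drops to a single bond. C9-C2 rises to a double bond. C9 ends up doubly bonded to both C2 and its oxygen, which makes the far end of the chain a ketene. C7 is an alkene carbon in the product, and its stereocentre is gone. The product as drawn has the dimethoxymethyl group and the chlorine on opposite sides of the C6-C7 double bond.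

How high is the pass between these two structures?

Energies are electronic, at B3LYP-D3(BJ)/def2-SVP; the barrier is counted from the minimum at the reactant end of the path; each number in a solvent rests on single points at the gas-phase geometries and is set against the gas phase; 0.5 kcal/mol or less counts as about the same. The calculation gives this step a barrier of 24.5 kcal/mol in the gas phase. Acetonitrile raises the barrier by 2.0 kcal/mol in the conductor-like model and raises it by 2.2 kcal/mol in SMD. Toluene raises the barrier by 1.1 kcal/mol in the conductor-like model and raises it by 1.4 kcal/mol in SMD. Of the two solvents in the conductor-like model, acetonitrile gives the higher barrier, by 0.9 kcal/mol. The charges are IAO charges. The labelled atoms are the ring carbons of the reactant as drawn, namely C7 with the dimethoxymethyl group, the carbonyl carbon C9, C2 with its hydrogen and C6 with the chlorine; at them C9-C7 breaks, C9-C2 and C6-C7 rise to double bonds, and C2-C6 drops to a single bond. At the transition state the labelled atoms bear 0.22 e more charge, signs aside, than at the reactant end of the path. In every 100 steps computed alike whose labelled atoms bear over 0.10 e more charge, signs aside, at the transition state, acetonitrile in the conductor-like model lowers the barrier in 64, raises it in 16 and leaves it about the same in 20: this step belongs to the 16 with the higher barrier; in SMD acetonitrile raises this step's barrier.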